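`C[C:5]#[N+:3][CH2-:2].C[C:4](Oc1ccccc1)=[CH2:7]>>C[C:5]1=[N:3][CH2:2][CH2:7][C@:4]1(C)Oc1ccccc1`

`C[C:5]#[N+:3][CH2-:2].COC(=O)C[C:4](C)=[CH2:7]>>COC(=O)C[C@@:4]1(C)[C:5](C)=[N:3][CH2:2][CH2:7]1`

Each of the two reactions drawn here, read from left to right, is a 1,3-dipolar cycloaddition of a nitrile ylide to an alkene.

The single change between the two structures: the group on C4, phenoxy in the phenoxy member and (methoxycarbonyl)methyl in the (methoxycarbonyl)methyl member. Everything else in the drawings is the same. The ylide is one molecule in both: a methylene end, C2, with the formal negative charge, bonded to N3, which has the formal positive charge and is triply bonded to C5; C5 bears a methyl group. Each alkene has a terminal methylene, C7, double-bonded to C4, and C4 carries a methyl group plus the varied group. In the phenoxy member that group is attached to C4 through an oxygen that also carries a benzene ring. In the (methoxycarbonyl)methyl member it is attached through a methylene carbon, which is bonded to a methyl ester. Two bonds form in both reactions: C5-C4 and C2-C7. C4-C7 drops to a single bond, and N3-C5 drops from a triple to a double bond. The varied group therefore sits directly on an atom that gains a bond. Each product is a five-membered ring containing one nitrogen and one carbon-nitrogen double bond. In it, C4 is bonded to C5, C7, the methyl group and the varied group.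

Electronic energy and the gas phase apply to every barrier here; both levels use one set of geometries, optimised at B3LYP-D3(BJ)/def2-SVP; gaps of 1.0 kcal/mol or less are left uncalled; the zero of both barriers is the separated molecules. At B3LYP-D3(BJ)/def2-SVP, the phenoxy member has a barrier of 6.5 kcal/mol and the (methoxycarbonyl)methyl member one of 2.0 kcal/mol: the two lie 4.5 kcal/mol apart, and the (methoxycarbonyl)methyl member has the lower barrier. The phenoxy member comes to a barrier of 10.0 kcal/mol at ωB97M-V/def2-TZVP, the (methoxycarbonyl)methyl member to one of 5.8 kcal/mol: the (methoxycarbonyl)methyl member has the lower barrier, by 4.2 kcal/mol. Between B3LYP-D3(BJ)/def2-SVP and ωB97M-V/def2-TZVP the two barriers move by +3.5 kcal/mol (the phenoxy member) and +3.8 kcal/mol (the (methoxycarbonyl)methyl member); the (methoxycarbonyl)methyl member's barrier less the phenoxy member's makes a gap of -4.5 kcal/mol before the change and of -4.2 kcal/mol after, a move of 0.3 kcal/mol. With 35 pairs of 53 reactions of this class counted, the same change of level moves a barrier by 2.9 kcal/mol in the median and a pair's gap by 0.2 kcal/mol, sizes without sign; eight of ten gaps move by 0.3 kcal/mol or less; where the gap is called at B3LYP-D3(BJ)/def2-SVP, in 23 pairs, the order holds at ωB97M-V/def2-TZVP in 23, turns in none and is too close to call in none; this pair is among those counted. Turning to a further pair of the class, the gap at ωB97M-V/def2-TZVP is estimated as the gap at B3LYP-D3(BJ)/def2-SVP, plus or minus 0.3 kcal/mol in eight cases of ten; the barriers themselves move at least twice as far: 2.9 kcal/mol in the median against 0.2 kcal/mol; how true either level is lies outside these numbers. Here the gap moves by 0.3 kcal/mol, which is within the allowance of 0.3 kcal/mol; and the order stands: the lower barrier is the (methoxycarbonyl)methyl member's at B3LYP-D3(BJ)/def2-SVP and at ωB97M-V/def2-TZVP.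

How often such an estimate holds was counted on some computed cases of the class; for further cases it may hold less often.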